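`COC(=O)[CH:4]=[N+:3]=[N-:6].Fc1ccccc1C[C:7]#[CH:5]`

Start with the ring of five atoms in which the bonds change: C4, N3, N6, C7 and C5. Here is the reaction as drawn, and keep the labels in view as you read it: `COC(=O)[CH:4]=[N+:3]=[N-:6].Fc1ccccc1C[C:7]#[CH:5]>>COC(=O)[C@@H:4]1[N:3]=[N:6][C:7](Cc2ccccc2F)=[CH:5]1`. As drawn, from left to right, this step is a 1,3-dipolar cycloaddition of a diazo compound to an alkyne.

Now read the left-hand side with me. In the diazo compound, C4 carries the ester group and one hydrogen, and it is joined to N3, which bears the formal positive charge; N6, at the end of the chain, bears the formal negative charge. In the alkyne, C5 is the terminal carbon and carries a hydrogen, while C7 carries the methylene group that leads to the fluorinated benzene ring.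

Two bonds form, C4-C5 and N6-C7, and you can see that they close the ring. Look at the right-hand side. C4 stands in the ring with its ester group and its hydrogen, and C4-N3 drops to a single bond. C5-C7, a triple bond in the alkyne, stands as a double bond in the ring, and N3 and N6 are joined by a double bond. The formal charges on N3 and N6 are gone.

To follow the path, you need two conventions. Unless something else is named, barriers are counted from the complex of the two partners and given in electronic energy, in the gas phase, at B3LYP-D3(BJ)/def2-SVP. The bond orders are of Wiberg's kind, in the IAO basis and the charges are IAO charges.

Keep your eye on the pairs C4 and C5, N6 and C7. In the calculation, once 24% of the stretch of the path in which the bonds change lies behind, the electronic energy at B3LYP-D3(BJ)/def2-SVP in the gas phase has come to 22.0 kcal/mol above the complex of the two partners; C4-C5 measures 2.31 Å (bond order 0.21), N6-C7 measures 2.35 Å (0.19).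

Where does the transition state lie? The transition state lies at 33% of the stretch of the path in which the bonds change.

How high is it? The calculation gives a 23.3 kcal/mol barrier above the complex of the two partners, in electronic energy at B3LYP-D3(BJ)/def2-SVP in the gas phase. Beside it stands a 25.8 kcal/mol barrier above the complex of the two partners, in electronic energy at ωB97M-V/def2-TZVP//B3LYP-D3(BJ)/def2-SVP in the gas phase.

How far have the two forming bonds come at that saddle point, read by their bond orders? At the transition state the two forming bonds stand, on average, at 29% of their change in bond order; under 40% counts as early and over 60% as late, so it is early; the per cent of the stretch measures something else, the place on the way. Along the path the bonds change in one stage.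

Now go on to the same pairs, C4 and C5, N6 and C7, on the descent. On the computed path, once 75% of the stretch of the path in which the bonds change lies behind, the electronic energy at B3LYP-D3(BJ)/def2-SVP in the gas phase has come to 7.7 kcal/mol below the complex of the two partners; C4-C5 measures 1.70 Å (bond order 0.87), N6-C7 measures 1.84 Å (0.78). From the point at 75% of that stretch the energy has 31.0 kcal/mol yet to fall to the minimum at the product end of the path. For the step, the calculation arrives at a reaction energy that comes to -38.7 kcal/mol between the minima at the two ends of the path, in electronic energy at B3LYP-D3(BJ)/def2-SVP in the gas phase.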